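Which bonds, named by their atom labels, have to be made and broken in `FC(F)[C:8]([CH:9]=[C:6]=[O:4])=[O:1].CO[C:2]#[CH:3]>>CO[c:2]1[o:1][c:8](C(F)F)[cH:9][c:6](=[O:4])[cH:3]1`?

As drawn, from left to right, this step is a [4+2] cycloaddition of an alpha-oxoketene with an alkyne to a 4H-pyran-4-one.

Two bonds are new on the product side: O1-C2 and C6-C3. Both partners keep all their atoms, and no pair of bonded atoms comes apart.

What are the molecules on the two sides? In the ketene `[O:4]=[C:6]=[CH:9][C:8](=[O:1])C(F)F`, C6 is double-bonded to O4 and to C9. C9 bears one hydrogen and links to the ketone carbon C8, which carries O1 and a difluoromethyl group. The alkyne `[CH:3]#[C:2]OC` has a methoxy group on C2 and one hydrogen on C3. The product `CO[c:2]1[cH:3][c:6](=[O:4])[cH:9][c:8](C(F)F)[o:1]1` is a single molecule with a six-membered ring that runs O1, C2, C3, C6, C9, C8.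

Which bonds between the old partners change as drawn? O1-C8 drops to a single bond, and so does C9-C6. C8-C9 rises to a double bond. C2-C3, a triple bond in the alkyne, is a double bond in the product.

What stands at the new bonds? C2 carries two oxygens, O1 and the methoxy oxygen. C6 is the ring carbonyl carbon, bonded to O4, C3 and C9.

The comparison is of electronic energies in the gas phase; one set of geometries, optimised at B3LYP-D3(BJ)/def2-SVP, serves both levels; reaction energies are differences between the separate, relaxed molecules of the two sides.

This step's reaction energy is -68.2 kcal/mol at B3LYP/def2-SVP and -73.5 kcal/mol at B3LYP-D3(BJ)/def2-SVP; the shift is -5.3 kcal/mol.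

For this class (277 counted steps), the shift has a median of -6.0 kcal/mol, eight of ten from -7.2 kcal/mol to -4.8 kcal/mol; this step, one of those counted, lies inside that span.

Given a further step of the class, the estimate of the reaction energy at B3LYP-D3(BJ)/def2-SVP is the value at B3LYP/def2-SVP less 6.0 kcal/mol, usually to within 1.2 kcal/mol, that span's farthest reach from its median; the margin tells how well the one level can stand in for the other in this class, not how accurate either is.

This step by the rule: -68.2 kcal/mol less 6.0 kcal/mol comes to -74.2 kcal/mol; the calculation at B3LYP-D3(BJ)/def2-SVP has -73.5 kcal/mol; the difference, 0.7 kcal/mol, is inside the margin.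

How often such an estimate holds was counted on some computed cases of the class; for further cases it may hold less often.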